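Bonds to track in `C/C(C(F)F)=[C:4]1/[CH2:3][C:1](=O)[O:8]1>>CC(C(F)F)=[C:4]=[CH2:3].O=[C:1]=[O:8]`: C3-C1 and O8-C4 break.

As drawn, from left to right, this step is a loss of carbon dioxide from a 4-alkylidene beta-lactone to an allene.

The reactant has a four-membered ring, with C1, C3, C4 and O8 in turn around it. C1 is a carbonyl carbon with its carbonyl oxygen outside the ring, and O8 is the ester oxygen between C1 and C4. C3 is a methylene carbon bearing two hydrogens. C4 carries a double bond outside the ring, to a carbon with a methyl group and a difluoromethyl group. The ring opens into two separate molecules, the allene and carbon dioxide. C3-C4 rises to a double bond, which makes C3 a methylene end of the allene. C4 now has two double bonds and bears no other group. C1-O8 rises to a double bond, and C1 is the carbon of carbon dioxide, with a double bond to each of its two oxygens.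

The two barriers are taken from the reactant at its lowest located minimum; one level serves throughout, B3LYP-D3(BJ)/def2-SVP in the gas phase, for geometries and harmonic frequencies too; in this class one molecule passes through the saddle point.

No vibration is ever at rest; what all of them keep at absolute zero is the zero-point energy, and its change enters the barrier.

With zero-point energy the barrier of this step reads 46.7 kcal/mol, in electronic energy 49.6 kcal/mol: they differ by the correction, -2.9 kcal/mol.

The class is counted over 60 steps: their median correction is -3.0 kcal/mol, and four in five of them fall between -3.3 kcal/mol and -2.7 kcal/mol; the step told here lies inside that range.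

With only the electronic barrier of a further step in hand: take off 3.0 kcal/mol, keep 0.3 kcal/mol as margin; at least four of five counted steps lay inside.

For this step the median correction gives 46.6 kcal/mol, the computed barrier 46.7 kcal/mol: a gap of 0.1 kcal/mol, inside the margin.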